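`FC(F)(F)c1cccc([CH2:5]/[CH:1]=[CH:7]\[CH:9]=[CH2:2])c1`

In the reactant, C5 bears H5 and a phenyl ring with a trifluoromethyl group in the meta position. C5 is also joined to C1, from which the chain runs through C7 and C9 to the methylene end C2, with double bonds at C1-C7 and C9-C2. The reaction as drawn is `FC(F)(F)c1cccc([CH2:5]/[CH:1]=[CH:7]\[CH:9]=[CH2:2])c1>>FC(F)(F)c1cccc(/[CH:5]=[CH:1]/[CH:7]=[CH:9]\[CH3:2])c1`. As drawn, from left to right, this step is a [1,5]-sigmatropic hydrogen shift. H5 moves from one end of the chain to the other: the H5-C5 bond breaks and the H5-C2 bond forms. C5-C1 and C7-C9 each rise to a double bond, while C1-C7 and C9-C2 each drop to a single bond.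

The forecaster pictured H5 bridging C5 and C2 at the saddle point. It expected the benzylic position to trim the barrier below that of the unsubstituted parent. The forecaster reasoned that radical-like character at C5 would spread into the ring. It judged the meta trifluoromethyl group too remote to change much. For the overall step, the forecaster expected a downhill reaction with two gains. It reasoned that the new C5-C1 double bond would be conjugated with the ring. It assumed that the terminal alkene would give way to a more stable internal alkene carrying a methyl group.

How high is the climb? The level is ωB97M-V/def2-TZVP//B3LYP-D3(BJ)/def2-SVP in the gas phase, the energies are given in electronic energy and a barrier is counted from the reactant at its lowest located minimum, unless something else is named. The calculation finds a 35.4 kcal/mol barrier at ωB97M-V/def2-TZVP//B3LYP-D3(BJ)/def2-SVP in the gas phase, in electronic energy, above the reactant at its lowest located minimum. The blind forecast of 31.0 kcal/mol for the barrier in electronic energy above the reactant at its lowest located minimum at ωB97M-V/def2-TZVP//B3LYP-D3(BJ)/def2-SVP in the gas phase lies 4.4 kcal/mol under the calculated value.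

Which other kinds of energy can describe the same saddle point? Zero-point energy is the vibrational energy that a molecule keeps even at the bottom of its potential well. With this term included, the step has a 32.5 kcal/mol barrier at ωB97M-V/def2-TZVP//B3LYP-D3(BJ)/def2-SVP in the gas phase, in electronic energy with zero-point energy, above the reactant at its lowest located minimum. Next in the series stands a 31.8 kcal/mol barrier at ωB97M-V/def2-TZVP//B3LYP-D3(BJ)/def2-SVP in the gas phase, in enthalpy, above the reactant at its lowest located minimum. The free energy comes out as a 34.2 kcal/mol barrier at ωB97M-V/def2-TZVP//B3LYP-D3(BJ)/def2-SVP in the gas phase, in free energy (harmonic, 1 atm), above the reactant at its lowest located minimum. The treatment of low modes gives a 33.6 kcal/mol barrier at ωB97M-V/def2-TZVP//B3LYP-D3(BJ)/def2-SVP in the gas phase, in free energy (low modes after Grimme, 1 atm), above the reactant at its lowest located minimum. The standard state enters with a 34.2 kcal/mol barrier at ωB97M-V/def2-TZVP//B3LYP-D3(BJ)/def2-SVP in the gas phase, in free energy (harmonic, 1 M), above the reactant at its lowest located minimum and a 33.6 kcal/mol barrier at ωB97M-V/def2-TZVP//B3LYP-D3(BJ)/def2-SVP in the gas phase, in free energy (low modes after Grimme, 1 M), above the reactant at its lowest located minimum.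

Where does the step lead? The path ends with a reaction energy of -4.2 kcal/mol at ωB97M-V/def2-TZVP//B3LYP-D3(BJ)/def2-SVP in the gas phase, in electronic energy, between the minima at the two ends of the path. The same path carries a reaction energy of -7.0 kcal/mol at B3LYP-D3(BJ)/def2-SVP in the gas phase, in electronic energy, between the minima at the two ends of the path. The two species have a reaction energy of -4.6 kcal/mol at ωB97M-V/def2-TZVP//B3LYP-D3(BJ)/def2-SVP in the gas phase, in electronic energy, between the reactant and the product, each at its lowest located minimum. The blind forecast of -6.0 kcal/mol for the reaction energy in electronic energy between the reactant and the product, each at its lowest located minimum at ωB97M-V/def2-TZVP//B3LYP-D3(BJ)/def2-SVP in the gas phase lies 1.4 kcal/mol under the calculated value and counts as a hit.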